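Look at the two structures with me. On first seeing them, the forecaster thought of a shift of the vinyl group from one carbon to its neighbour. Here is the step as drawn: `C=[CH:6][C:3]([C-:5]=[NH2+:8])=[CH2:7]>>C=[CH:6][CH2:7][C:3]#[C:5][NH2:8]`.

What can you read off for yourself? In the reactant `C=[CH:6][C:3](=[CH2:7])[C-:5]=[NH2+:8]`, C3 carries three carbon neighbours: C5, C6 and C7. C5 bears a formal negative charge and N8 a formal positive one. In the product `C=[CH:6][CH2:7][C:3]#[C:5][NH2:8]` both formal charges are gone. C6-C3 breaks and C7-C6 forms. The reacting atoms C3, C6 and C7 make a ring of three atoms at the saddle point.

How did the forecaster reason from there? It reasoned that a charge-separated reactant with a carbene-like carbon would collapse to a neutral, closed-shell product with a large release of energy. The forecaster concluded that the transition state should therefore come early. It pictured the vinyl group bridging the two carbons in a three-centre fashion. The forecaster argued that such a bridged shift should cost a real climb, because the bond to be broken was thought to be a strong one and because the growing triple bond would have to straighten the carbon chain. It expected the breaking bond to be stretched somewhat at the saddle point, and it expected the forming bond to be longer still.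

Now the geometry. The calculation gives 1.55 Å for C6-C3 and 1.87 Å for C7-C6 at the transition state. Which of the two is the longer one? C7-C6 at the transition state, 1.87 Å, is longer than C6-C3, 1.55 Å.

How far has each bond changed? A word on terms: by bond order is meant the Wiberg bond order in the IAO basis, by charge the IAO charge, at B3LYP-D3(BJ)/def2-SVP on the data set's geometries. At the saddle point the calculation gives a C6-C3 bond order of 0.80 at the transition state and a C7-C6 bond order of 0.50. As shares of the change: C6-C3 stands at 21% of its change in bond order, and C7-C6 stands at 50% of its change in bond order. Setting the two side by side, at the transition state, C7-C6 is further along than C6-C3. For the pair, on average the two forming and breaking bonds stand at 35% of their change in bond order at the transition state.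

And the three bonds around them? The calculation gives an N8-C5 bond order of 1.49, a C5-C3 bond order of 1.60 and a C7-C3 bond order of 1.29. On the three ring atoms it finds a charge of -0.10 e on C3, a charge of -0.05 e on C6 and a charge of -0.22 e on C7.

Now you need energies, and with them a convention: barriers are counted from the reactant as the data set optimised it on its own; unless something else is named they are given in electronic energy, in the gas phase, at B3LYP-D3/TZVP. The energies are the RGD1 data set's own, at B3LYP-D3/TZVP; the set assigned the saddle point to this reaction with a trained classifier and reports no path followed from it at a DFT level; bond orders and charges are ours, at B3LYP-D3(BJ)/def2-SVP on the data set's geometries. The data set lists this step in the opposite direction: the side told here as the reactant is the one that it lists as the product, and the barrier told here is counted from the data set's own energies of the saddle point and of that side.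

How high is the climb? The calculation gives a barrier in electronic energy at B3LYP-D3/TZVP in the gas phase (above the reactant as the data set optimised it on its own) that comes to 48.5 kcal/mol. What of the two sides against each other? The calculation gives a reaction energy of -9.3 kcal/mol in electronic energy at B3LYP-D3/TZVP in the gas phase (between the molecules of the two sides, each as the data set optimised it on its own). For the way back it gives a reverse barrier of 57.8 kcal/mol in electronic energy at B3LYP-D3/TZVP in the gas phase (above the product as the data set optimised it on its own).

That leaves the verdicts, item by item. On the position of the saddle point: the blind forecast that the transition state would be early holds: the transition state is early. On the breaking bond: the blind forecast of 1.95 Å for C6-C3 at the transition state came out 0.40 Å too long. On the forming bond: the forecast of 2.15 Å for C7-C6 came out 0.28 Å too long. On the barrier: the blind forecast of 32.0 kcal/mol for the barrier in electronic energy at B3LYP-D3/TZVP in the gas phase (above the reactant as the data set optimised it on its own) came out 16.5 kcal/mol too low.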